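`O=[C:4]1[CH2:3][CH:9]=[C:5]1c1ccoc1`

The four-membered ring of the reactant holds C3, C4, C5 and C9. C4 is the carbonyl carbon and carries the oxygen. C3 is a methylene group lying between C4 and C9. C9 carries one hydrogen and is double-bonded to C5. C5, next to the carbonyl carbon, bears a furan ring, joined through a carbon that is one atom removed from the ring oxygen. The step as drawn is `O=[C:4]1[CH2:3][CH:9]=[C:5]1c1ccoc1>>O=[C:4]=[C:5](c1ccoc1)[CH:9]=[CH2:3]`. The step drawn here, read from left to right, is an electrocyclic ring opening of a cyclobutenone to a vinylketene.

Reading the two sides against each other, C4-C3 breaks and the four-membered ring is gone. C4-C5 rises to a double bond, C9-C3 rises to a double bond, and C5-C9 drops to a single bond. The furan ring stays on C5.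

The saddle point and the minima on both sides were optimised at B3LYP-D3(BJ)/def2-SVP in the gas phase, and every other level here is a single point on those geometries. Three questions stand open. How high is the barrier at each level? Where does the product side lie against the reactant? By how much does each level differ from the geometry's own?

What follows is electronic energy at B3LYP-D3(BJ)/def2-SVP in the gas phase wherever nothing else is named, with each barrier counted from the reactant at its lowest located minimum. For the step as drawn, the calculation arrives at a 27.6 kcal/mol barrier in electronic energy above the reactant at its lowest located minimum at B3LYP-D3(BJ)/def2-SVP in the gas phase. Keeping the functional of the optimisation and replacing its basis set, single points on those geometries yield a 25.9 kcal/mol barrier in electronic energy above the reactant at its lowest located minimum at B3LYP-D3(BJ)/def2-TZVP//B3LYP-D3(BJ)/def2-SVP in the gas phase. A second functional comes with two basis sets. The first of these gives a 29.9 kcal/mol barrier in electronic energy above the reactant at its lowest located minimum at M06-2X/6-311+G(d,p)//B3LYP-D3(BJ)/def2-SVP in the gas phase. The second gives a 29.8 kcal/mol barrier in electronic energy above the reactant at its lowest located minimum at M06-2X/def2-TZVP//B3LYP-D3(BJ)/def2-SVP in the gas phase. Two further levels remain. One of them brings a 30.4 kcal/mol barrier in electronic energy above the reactant at its lowest located minimum at PBE0-D3(BJ)/def2-SVP//B3LYP-D3(BJ)/def2-SVP in the gas phase. The other brings a 30.2 kcal/mol barrier in electronic energy above the reactant at its lowest located minimum at ωB97M-V/def2-TZVP//B3LYP-D3(BJ)/def2-SVP in the gas phase.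

Now the reaction energies, in the same order of levels. For `C=CC(=C=O)c1ccoc1` against `O=C1CC=C1c1ccoc1`, the calculation has a 1.7 kcal/mol reaction energy in electronic energy between the separate, relaxed molecules of the two sides at B3LYP-D3(BJ)/def2-SVP in the gas phase. Next comes a -0.9 kcal/mol reaction energy in electronic energy between the separate, relaxed molecules of the two sides at B3LYP-D3(BJ)/def2-TZVP//B3LYP-D3(BJ)/def2-SVP in the gas phase. The second functional's pair consists of a 1.3 kcal/mol reaction energy in electronic energy between the separate, relaxed molecules of the two sides at M06-2X/6-311+G(d,p)//B3LYP-D3(BJ)/def2-SVP in the gas phase and a 0.9 kcal/mol reaction energy in electronic energy between the separate, relaxed molecules of the two sides at M06-2X/def2-TZVP//B3LYP-D3(BJ)/def2-SVP in the gas phase. The remaining two levels give a 6.4 kcal/mol reaction energy in electronic energy between the separate, relaxed molecules of the two sides at PBE0-D3(BJ)/def2-SVP//B3LYP-D3(BJ)/def2-SVP in the gas phase and a 2.8 kcal/mol reaction energy in electronic energy between the separate, relaxed molecules of the two sides at ωB97M-V/def2-TZVP//B3LYP-D3(BJ)/def2-SVP in the gas phase.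

That leaves the barrier of each level set against the barrier of the geometry's own. Taking the levels in the order used above, in electronic energy in the gas phase, the change from B3LYP-D3(BJ)/def2-SVP to B3LYP-D3(BJ)/def2-TZVP//B3LYP-D3(BJ)/def2-SVP lowers the barrier, counted from the reactant at its lowest located minimum, by 1.6 kcal/mol. Next, in electronic energy in the gas phase, the change from B3LYP-D3(BJ)/def2-SVP to M06-2X/6-311+G(d,p)//B3LYP-D3(BJ)/def2-SVP raises the barrier, counted from the reactant at its lowest located minimum, by 2.3 kcal/mol. With the other basis set, in electronic energy in the gas phase, the change from B3LYP-D3(BJ)/def2-SVP to M06-2X/def2-TZVP//B3LYP-D3(BJ)/def2-SVP raises the barrier, counted from the reactant at its lowest located minimum, by 2.2 kcal/mol. Then, in electronic energy in the gas phase, the change from B3LYP-D3(BJ)/def2-SVP to PBE0-D3(BJ)/def2-SVP//B3LYP-D3(BJ)/def2-SVP raises the barrier, counted from the reactant at its lowest located minimum, by 2.9 kcal/mol. Finally, in electronic energy in the gas phase, the change from B3LYP-D3(BJ)/def2-SVP to ωB97M-V/def2-TZVP//B3LYP-D3(BJ)/def2-SVP raises the barrier, counted from the reactant at its lowest located minimum, by 2.7 kcal/mol.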